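`CC(C)(C)O[C:3](=[CH2:1])[CH2:4][O:9][S@:2](C)=O`

Ring to keep in view: five reacting atoms at the saddle point, C1, C3, C4, O9 and S2, in this step: `CC(C)(C)O[C:3](=[CH2:1])[CH2:4][O:9][S@:2](C)=O>>CC(C)(C)O[C:3]([CH2:1][S@@:2](C)(=O)=[O:9])=[CH2:4]`. As drawn, from left to right, this step is a [2,3] rearrangement of an allyl sulfinate to an allyl sulfone.

The reactant is an open chain. C3 carries a tert-butoxy group through its ether oxygen, a double bond to the methylene end C1, and a single bond to the other methylene carbon, C4. C4 is joined to O9, and O9 to the sulfur S2. As drawn, S2 is a stereocentre, with a methyl group, one oxo oxygen and O9 on it. Between these atoms, C1-S2 forms and C4-O9 breaks. C1-C3 drops to a single bond, C3-C4 rises to a double bond, and O9-S2 rises to a double bond. What is new in the product is the link from carbon to sulfur: S2 now bears C1, the methyl group and two oxo oxygens, O9 being one of them, and C4 is the new methylene end on C3.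

In this class one molecule passes through the saddle point; its barriers here are measured from the reactant at its lowest located minimum, at B3LYP-D3(BJ)/def2-SVP, gas phase, on that level's own geometries and harmonic frequencies. Zero-point energy is what a molecule's vibrations keep at absolute zero; a barrier takes in its change from starting point to saddle point. -1.7 kcal/mol: that is the correction of this step, whose barrier is 42.4 kcal/mol in electronic energy and 40.7 kcal/mol with zero-point energy. -1.1 kcal/mol is the median correction over 48 of the class's steps, and -1.4 kcal/mol to -0.9 kcal/mol holds four in five of them; the step told here lies under that range. With 1.1 kcal/mol taken off, the electronic barrier met the barrier with zero-point energy within 0.3 kcal/mol in at least four of five counted steps; the same serves for a further step of the class. Tried on this step: 42.4 kcal/mol with 1.1 kcal/mol taken off comes to 41.3 kcal/mol; the calculation gives 40.7 kcal/mol: 0.6 kcal/mol off, outside the margin.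

How often such an estimate holds was counted on some computed cases of the class; for further cases it may hold less often.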